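Which bonds have to be made and broken in `C/[C:8]([CH3:5])=[C:6](\c1ncco1)[CH:4]=[O:2]>>C[C:8](=[CH2:5])/[C:6](c1ncco1)=[CH:4]\[OH:2]`? H5-O2 has to form, and H5-C5 has to break. The step drawn here, read from left to right, is a [1,5] sigmatropic shift of hydrogen from a methyl group, cis to the carbonyl group, to the oxygen of an enone or enal, giving a dienol. What do you have on the left? You have an enal, `C[C:8]([CH3:5])=[C:6]([CH:4]=[O:2])c1ncco1`, with its carbonyl at C4-O2 and its alkene at C8-C6. C8 carries two methyl groups, and C5 is the carbon of one of them, with H5 among its three hydrogens. C6 carries an oxazole ring, attached through the ring carbon that stands between the ring nitrogen and the ring oxygen. And on the right? You have a dienol, `[CH2:5]=[C:8](C)/[C:6](=[CH:4]\[OH:2])c1ncco1`: O2 bears the former H5 as a hydroxyl group, and C5 is a terminal methylene carbon. What happens to the bonds between C5 and O2? C5-C8 rises to a double bond, C8-C6 drops to a single bond, C6-C4 rises to a double bond, and C4-O2 drops to a single bond. How many molecules stand on each side? One on the left and one on the right, and you can count the same atoms in both. A reaction energy here is the product side's energy less the reactant side's, taken between the reactant and the product, each at its lowest located minimum; the class is one in which one molecule becomes another; the level is B3LYP-D3(BJ)/def2-SVP in the gas phase, for geometries and harmonic frequencies too; each species counts as an ideal gas at 1 atm, 298.15 K. This step has an electronic reaction energy of 6.9 kcal/mol; in free energy it stands at 8.4 kcal/mol: a correction of +1.5 kcal/mol. The entropy term alone comes to +0.9 kcal/mol: as many molecules leave as entered, and what changes is mostly vibration; the remaining +0.6 kcal/mol of the correction comes from zero-point energy and thermal enthalpy. Over all 14,077 computed steps in which one molecule becomes another, whatever their class, none larger than 26 non-hydrogen atoms, the median of the corrections is 0.0 kcal/mol and four in five fall between -1.7 kcal/mol and +2.8 kcal/mol; for a step whose class is not counted, that gives: the electronic reaction energy as it stands, margin 2.8 kcal/mol. In this one class 153 steps are counted: median correction +1.3 kcal/mol, four fifths of them between +0.9 kcal/mol and +1.9 kcal/mol; the step told here stands inside that range. On a further step of the class the estimate of the reaction energy in free energy is its electronic reaction energy plus 1.3 kcal/mol, give or take 0.6 kcal/mol, that range's farthest reach from its median; a margin here is on the correction alone, not on the reaction energy's own accuracy. Here the rule by the count of molecules leaves 6.9 kcal/mol as it stands, and the calculation gives 8.4 kcal/mol: a gap of 1.5 kcal/mol, inside that rule's margin of 2.8 kcal/mol. By the class's median, 6.9 kcal/mol plus 1.3 kcal/mol, the estimate for this step is 8.2 kcal/mol: a gap of 0.2 kcal/mol to the computed 8.4 kcal/mol, inside the class's margin of 0.6 kcal/mol; on this step the class's rule is the closer of the two.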